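Start with the drawing: `CC(C)(C)[N:1]=[N+:4]=[N-:7].C[C:6]#[C:5]c1ccoc1>>CC(C)(C)[n:1]1[n:4][n:7][c:6](C)[c:5]1-c1ccoc1`. Here the tert-butyl azide `CC(C)(C)[N:1]=[N+:4]=[N-:7]` meets the alkyne `C[C:6]#[C:5]c1ccoc1`, and the second reaction swaps in the 4-chlorophenyl azide `[N-:7]=[N+:4]=[N:1]c1ccc(Cl)cc1`. The alkyne carries a furan ring on C5 and a methyl group on C6. N1-C5 forms at one end of the azide, and N7-C6 forms at the other. The group that varies sits on N1, directly on an atom that gains a bond.

The forecaster reasoned that the furan ring would push electron density into the triple bond, and that an azide that accepts electrons well should be the faster partner. The forecaster expected the 4-chlorophenyl group to spread the azide's orbitals over the ring, and the chlorine should draw electron density away as well. The forecaster thought the tert-butyl group would do the opposite on both counts. It also expected that group to press against the furan ring across the forming N1-C5 bond. The forecaster concluded that the 4-chlorophenyl azide would have the lower barrier, and it guessed how wide the gap would be.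

The setting, unless another is named: electronic energy, ωB97M-V/def2-TZVP//B3LYP-D3(BJ)/def2-SVP, the gas phase, with a barrier measured from the separated molecules. The blind forecast that the 4-chlorophenyl member would have the lower barrier holds: the barrier in electronic energy above the separated molecules at ωB97M-V/def2-TZVP//B3LYP-D3(BJ)/def2-SVP in the gas phase for the 4-chlorophenyl member, 19.8 kcal/mol, is lower than that for the tert-butyl member, 21.9 kcal/mol. On the size of the gap, the blind forecast of 3.0 kcal/mol for the gap by which the 4-chlorophenyl member would lie below the other, both barriers taken in electronic energy above the separated molecules at ωB97M-V/def2-TZVP//B3LYP-D3(BJ)/def2-SVP in the gas phase, came out 0.9 kcal/mol too large, which counts as a hit. In the calculation, the barrier in electronic energy above the separated molecules at ωB97M-V/def2-TZVP//B3LYP-D3(BJ)/def2-SVP in the gas phase of the tert-butyl member lies 2.1 kcal/mol above that of the 4-chlorophenyl member.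

Now for the two transition states, bond by bond. The changed group stands on N1. The bond to ask about next is N1-C5, and then N7-C6. Take the tert-butyl member: N1-C5 at the transition state of the tert-butyl member, 2.32 Å, is longer than N7-C6, 2.05 Å. Now the 4-chlorophenyl member: N1-C5 at the transition state of the 4-chlorophenyl member, 2.32 Å, is longer than N7-C6, 2.08 Å.

The bond orders are of Wiberg's kind, in the IAO basis, at B3LYP-D3(BJ)/def2-SVP. Set side by side, the two members are about the same in the N1-C5 distance, the N7-C6 distance, the mean share of their change in bond order that the two forming bonds have made and the synchronicity, all at the transition state. As for the position along the path, the transition state is early in both members.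

The step ends at `Cc1nnn(C(C)(C)C)c1-c1ccoc1` in one case and at `Cc1nnn(-c2ccc(Cl)cc2)c1-c1ccoc1` in the other. For these two products, the reaction energy in electronic energy between the separate, relaxed molecules of the two sides at ωB97M-V/def2-TZVP//B3LYP-D3(BJ)/def2-SVP in the gas phase for the 4-chlorophenyl member, -70.2 kcal/mol, and that for the tert-butyl member, -69.6 kcal/mol, are about the same.

A final look at the two barriers: the barrier in electronic energy above the separated molecules at B3LYP-D3(BJ)/def2-SVP in the gas phase for the 4-chlorophenyl member, 13.8 kcal/mol, is lower than that for the tert-butyl member, 16.3 kcal/mol.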